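`c1cc(-c2ccoc2)[n:9][c:8]([N:1]=[N+:7]=[N-:4])c1>>c1cc(-c2ccoc2)[n:9]2[n:4][n:7][n:1][c:8]2c1`

`CC(C)Cc1ccc[c:8]([N:1]=[N+:7]=[N-:4])[n:9]1>>CC(C)Cc1ccc[c:8]2[n:1][n:7][n:4][n:9]12`

Taken from left to right as drawn, each of the two reactions is an azide-tetrazole ring closure.

The single change between the two structures is one group: a 3-furyl group in the 3-furyl member, an isobutyl group in the isobutyl member. The 3-furyl group is a five-membered ring of four carbons and one oxygen, attached through a ring carbon; the isobutyl group is a branched chain of four carbons, attached through its methylene end. On the left-hand side of each reaction stands a six-membered ring of five carbons and N9, with an open azide chain of N1, N7 and N4 attached through N1 to C8, a ring carbon bonded to N9. On the right-hand side of each stands a fused bicycle, in which a tetrazole ring of N9, N4, N7, N1 and C8 shares C8 and N9 with the six-membered ring. The right-hand side has one bond that the left-hand side lacks: N9-N4 forms. No bond is gone. C8-N1 gains double-bond character, and the formal charges drawn on N7 and N4 on the left-hand side are absent on the right-hand side. The changed group stands on the other ring carbon bonded to N9. On both sides of each reaction, that carbon is next to N9 and separated from C8 by N9.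

Which member has the lower, that is the more negative, reaction energy is said only for differences above 1.0 kcal/mol; structures are not part of the comparison: reactants and products are the gas-phase ones in both media; for both members the reaction energy is taken between the reactant and the product, each at its lowest located minimum, right-hand side less left-hand side; the level B3LYP-D3(BJ)/def2-SVP and electronic energy are common to the four reaction energies. In the gas phase the reaction energy of the 3-furyl member is 0.0 kcal/mol and that of the isobutyl member -0.8 kcal/mol: a difference of 0.8 kcal/mol, too close to call. In a conductor-like polarizable continuum model of acetonitrile, -4.6 kcal/mol is computed as the reaction energy of the 3-furyl member, -6.5 kcal/mol as that of the isobutyl member; the two differ by 1.9 kcal/mol, with the isobutyl member the lower. The isobutyl member's reaction energy less the 3-furyl member's equals the energy of an exchange on paper, in which the isobutyl member's reaction runs forwards and the 3-furyl member's backwards. Between the gas phase and the conductor-like model of acetonitrile the shifts in reaction energy are -4.6 kcal/mol for the 3-furyl member, -5.7 kcal/mol for the isobutyl member; that takes the difference from -0.8 kcal/mol to -1.9 kcal/mol: a change of 1.1 kcal/mol. For this class the count runs over 228 pairs, which draw on 187 reactions: signs aside, the median is 5.8 kcal/mol for a reaction energy's shift and 0.4 kcal/mol for a difference's change, and 0.8 kcal/mol bounds the change in eight pairs out of ten; a lower member is named in the gas phase in 61 pairs; in the conductor-like model of acetonitrile that member stays lower in 47, gives way in none, and the call is too close in 14; this pair was itself counted for the class. In the case of one more pair from this class, estimate the difference in the conductor-like model of acetonitrile by the one in the gas phase; eight times out of ten the two lie within 0.8 kcal/mol; the lower member stays the lower in 47 of 61 pairs that can be ranked; a difference changes by 0.4 kcal/mol in the median, a reaction energy on its own shifts by 5.8 kcal/mol: at least twice as much; the 0.8 kcal/mol reflects how the differences scatter, not how accurate the continuum model is. The rule, applied to this pair, misses by 1.1 kcal/mol, outside the 0.8 kcal/mol allowed; and a ranking is possible in the conductor-like model of acetonitrile (the isobutyl member lower) but not in the gas phase.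

How often such an estimate holds was counted on some computed cases of the class; for further cases it may hold less often.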